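`[CH2:9]=[N+:7]=[N-:4].FC(F)[C:8]#[CH:3]>>FC(F)[C:8]1=[CH:3][CH2:9][N:7]=[N:4]1`

`O=S(=O)(c1ccccc1)[CH:9]=[N+:7]=[N-:4].FC(F)[C:8]#[CH:3]>>O=S(=O)(c1ccccc1)[C@H:9]1[N:7]=[N:4][C:8](C(F)F)=[CH:3]1`

The pair shown is made of two reactions of a single class: from left to right as drawn, a 1,3-dipolar cycloaddition of a diazo compound to an alkyne each time.

One group separates these two reactions: on C9, the hydrogen member has a hydrogen where the phenylsulfonyl member has a phenylsulfonyl group. The hydrogen member starts from a diazo compound whose C9 carries two hydrogens, and the phenylsulfonyl member from one whose C9 carries one hydrogen and the sulfur of the phenylsulfonyl group. In each diazo compound C9 is double-bonded to N7, N7 carries a positive formal charge, and the terminal N4 a negative one. The partner on the left-hand side of both reactions is the same alkyne: C8 and C3 are joined by a triple bond, C3 carries a hydrogen, and C8 carries a difluoromethyl group. On the right-hand side of each reaction stands one neutral molecule with a five-membered ring of C9, N7, N4, C8 and C3. Two bonds are new there: C9-C3 and N4-C8. No bond between two atoms is gone. C9-N7 drops to a single bond, and C3-C8, triple on the left, is double on the right. The changed group sits directly on an atom whose bonds change, on each side: on the left on the diazo carbon C9, on the right on the ring carbon C9, which is bonded to C3 and N7.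

The reaction energies compared come from the single level B3LYP-D3(BJ)/def2-SVP, for the gas phase; a reaction energy is, for both members, the difference between the separate, relaxed molecules of the two sides, left-hand side subtracted from right-hand side; lower means more negative or less positive, and a lower member is named only where the two differ by more than 1.0 kcal/mol; structures are not part of the comparison: reactants and products are those of B3LYP-D3(BJ)/def2-SVP, and so are the harmonic frequencies; free energy is meant at 298.15 K, with each molecule as an ideal gas at 1 atm; both reactions join two molecules into one; the entropy lost with the free motion of two molecules enters only the free energy, with a plus sign.

In electronic energy the reaction energy of the hydrogen member is -58.6 kcal/mol and that of the phenylsulfonyl member -60.8 kcal/mol; the two differ by 2.2 kcal/mol, with the phenylsulfonyl member the lower.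

Taken in free energy, the reaction energy is -41.4 kcal/mol in the hydrogen member's case and -42.5 kcal/mol in the phenylsulfonyl member's; the difference comes to 1.1 kcal/mol, and the lower value belongs to the phenylsulfonyl member.

The difference, the phenylsulfonyl member's reaction energy less the hydrogen member's, is itself a reaction energy: that of a formal exchange, the phenylsulfonyl member's reaction run forwards and the hydrogen member's run backwards.

The step from electronic energy to free energy changes the reaction energy of the hydrogen member by +17.2 kcal/mol and that of the phenylsulfonyl member by +18.3 kcal/mol; with its sign, the difference is -2.2 kcal/mol before and -1.1 kcal/mol after the change, 1.1 kcal/mol apart.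

From 315 reactions of this class 329 pairs were formed and counted: one reaction energy shifts by 17.5 kcal/mol and a pair's difference by 0.5 kcal/mol (median sizes); in eight pairs out of ten the difference changes by 1.3 kcal/mol at most; ranking is possible in electronic energy for 261 pairs: in free energy the ranking comes out the same in 231, opposite in none, too close to call in 30; this pair is part of that count.

On a further pair from this class, no correction is applied: the difference in electronic energy is taken over in free energy, and eight times out of ten that misses by 1.3 kcal/mol or less; in 231 of the 261 ranked pairs the lower member stays the same; the 0.5 kcal/mol of a difference compares with 17.5 kcal/mol for a reaction energy on its own: at least double; whether the harmonic treatment is right in itself, these counts do not say.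

Held against that rule, this pair's difference changes by 1.1 kcal/mol, within the rule's 1.3 kcal/mol; in electronic energy as in free energy, the lower reaction energy belongs to the phenylsulfonyl member.

How often such an estimate holds was counted on some computed cases of the class; for further cases it may hold less often.

With the geometries unchanged, a better level, ωB97M-V/def2-TZVP, gives electronic reaction energies of -60.7 kcal/mol for the hydrogen member and -58.6 kcal/mol for the phenylsulfonyl member. By those values the hydrogen member has the lower reaction energy, the reverse of the order found above. In free energy, by the same corrections as above, they become -43.5 kcal/mol for the hydrogen member and -40.3 kcal/mol for the phenylsulfonyl member, so there the hydrogen member has the lower reaction energy, the reverse of the order found above.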